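Student: In `COc1ccccc1[C:3]1=[C:5](Cl)[C@@H:7]2CC[C@H:9]1[C:2]2=[O:6]>>COc1ccccc1[C:3]1=[CH:9]CC[CH:7]=[C:5]1Cl.[C-:2]#[O+:6]`, which bonds have to be made and broken, and what is each molecule?

Tutor: The bonds that have to break are C7-C2 and C9-C2. The step drawn here, read from left to right, is a cheletropic loss of carbon monoxide from a cyclic ketone to a diene. Between atoms that stand apart on the left, the right side draws no new bond; what is new there are two double bonds within the ring.

Start with the left-hand molecule, a bicyclic ketone. Its six-membered carbon ring runs through C3, C5, C7, two methylene groups and C9, and the carbonyl carbon C2 spans C7 and C9 as a one-atom bridge bearing O6. C5-C3 is the double bond of that ring. C3 carries a benzene ring with a methoxy group on the carbon next to the point of attachment, C5 carries chlorine, and C7 and C9 each carry one hydrogen.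

Two molecules stand on the right. One is carbon monoxide, made of C2 and O6: the double bond of the ketone is drawn here as a triple bond, with a formal negative charge on C2 and a formal positive charge on O6. The other is a six-membered ring diene. In it, C7-C5 rises to a double bond, C3-C9 rises to a double bond, and C5-C3 drops to a single bond. C7 and C9 are the two ends of the diene, and C3 and C5 are its inner carbons.

Each reaction energy is taken between the separate, relaxed molecules of the two sides; all energies are electronic energies in the gas phase; both levels are run on one set of geometries, from B3LYP-D3(BJ)/def2-SVP. For this step the calculation gives a reaction energy of 7.5 kcal/mol at M06-2X/def2-TZVP and of 9.4 kcal/mol at ωB97M-V/def2-TZVP; the shift is +1.9 kcal/mol. Among the 454 steps counted for this class, the median shift is +1.8 kcal/mol and eight of ten fall between +1.0 kcal/mol and +2.6 kcal/mol; among those counted, this step lies inside that span. With a further step of this class in hand, add 1.8 kcal/mol to the value at M06-2X/def2-TZVP, and the result estimates its reaction energy at ωB97M-V/def2-TZVP; the margin is 0.8 kcal/mol, as far as that span reaches from the median; the margin is on the shift between the two levels alone, not on how accurate either level is. For this step the rule yields 7.5 kcal/mol plus 1.8 kcal/mol, that is 9.3 kcal/mol, against 9.4 kcal/mol at ωB97M-V/def2-TZVP, a gap of 0.1 kcal/mol, inside the margin.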